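`[BH3-:6][NH3+:3].c1ccc(/[CH:4]=[N:9]/c2ccco2)cc1`

The imine carbon C4 carries a phenyl ring and the imine nitrogen N9 carries a heteroaryl ring. The partner is ammonia borane, `[BH3-][NH3+]`. In `[BH3-:6][NH3+:3].c1ccc(/[CH:4]=[N:9]/c2ccco2)cc1>>[BH2:6][NH2:3].c1ccc([CH2:4][NH:9]c2ccco2)cc1`, H6 passes from B6 to C4 and H3 passes from N3 to N9. H3-N9 and H6-C4 form, H3-N3 and B6-H6 break, and C4-N9 drops to a single bond.

One thing is changed: the group on N9, itself a reacting atom. In `C(=N\c1ccco1)/c1ccccc1` the group is 2-furyl, joined through a ring carbon next to the ring oxygen. In `C(=N\c1ncco1)/c1ccccc1` it is oxazol-2-yl, joined through a ring carbon between the ring oxygen and a ring nitrogen.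

What should this swap do to the barrier? The forecaster reasoned that the oxazole ring would withdraw electron density from N9 and make C4 a readier target for H6. It reasoned that the transfer to C4 would be the more demanding part of the step. It expected the weaker proton acceptor at N9 to cost less than that gain. The forecaster expected the furyl ring to push density onto the imine and raise the barrier. It expected the oxazol-2-yl member to have the lower barrier, and it guessed a definite size for the gap.

Unless something else is named, an energy here is an electronic energy at ωB97M-V/def2-TZVP on geometries from B3LYP-D3(BJ)/def2-SVP in the gas phase, and a barrier is counted from the separated molecules. The blind forecast that the oxazol-2-yl member would have the lower barrier holds: the barrier in electronic energy above the separated molecules at ωB97M-V/def2-TZVP//B3LYP-D3(BJ)/def2-SVP in the gas phase for the oxazol-2-yl member, 8.6 kcal/mol, is lower than that for the 2-furyl member, 12.4 kcal/mol. On the size of the difference, the blind forecast of 2.0 kcal/mol for the gap by which the oxazol-2-yl member would lie below the other, both barriers taken in electronic energy above the separated molecules at ωB97M-V/def2-TZVP//B3LYP-D3(BJ)/def2-SVP in the gas phase, came out 1.8 kcal/mol too small, which counts as a hit. Set side by side in the calculation, the barrier in electronic energy above the separated molecules at ωB97M-V/def2-TZVP//B3LYP-D3(BJ)/def2-SVP in the gas phase of the 2-furyl member lies 3.8 kcal/mol above that of the oxazol-2-yl member.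

How far has each bond come at the transition state? By bond order is meant the Wiberg bond order in the IAO basis, at B3LYP-D3(BJ)/def2-SVP. N9 carries the changed group. The bonds to ask about here are H3-N9 and H3-N3. For the 2-furyl ring, H3-N3 and H3-N9 are about equally far along at the transition state of the 2-furyl member. For the oxazol-2-yl ring, at the transition state of the oxazol-2-yl member, H3-N3 and H3-N9 are about equally far along.

And the hydrogen that leaves boron? Set against the bond at N9, at the transition state of the 2-furyl member, B6-H6 is further along than H3-N9, and at the transition state of the oxazol-2-yl member, B6-H6 is further along than H3-N9. Within the transfer of H6, B6-H6 and H6-C4 are about equally far along at the transition state of the 2-furyl member, and at the transition state of the oxazol-2-yl member, B6-H6 and H6-C4 are about equally far along. Across the two hydrogens, B6-H6 is further along than H3-N3 at the transition state of the 2-furyl member, and at the transition state of the oxazol-2-yl member, H3-N3 is less advanced than B6-H6.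

How do the two transition states compare bond by bond? The two members are about the same in the mean share of their change in bond order that the four forming and breaking bonds have made, the share of its change in bond order that H3-N9 has made, the share of its change in bond order that H6-C4 has made, the share of its change in bond order that H3-N3 has made, the share of its change in bond order that B6-H6 has made and the synchronicity, all at the transition state.

Where does the step end? Each member ends with the boron-nitrogen product `BN`, beside `c1ccc(CNc2ccco2)cc1` or `c1ccc(CNc2ncco2)cc1`. The reaction energy in electronic energy between the separate, relaxed molecules of the two sides at ωB97M-V/def2-TZVP//B3LYP-D3(BJ)/def2-SVP in the gas phase for the 2-furyl member, -24.7 kcal/mol, is higher than that for the oxazol-2-yl member, -29.8 kcal/mol. A second reading of the two barriers comes from the method behind the geometries: the barrier in electronic energy above the separated molecules at B3LYP-D3(BJ)/def2-SVP in the gas phase for the 2-furyl member, 7.8 kcal/mol, is higher than that for the oxazol-2-yl member, 3.3 kcal/mol.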